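The forecaster's first thought was that this should be a cycloaddition in which two new sigma bonds would close a ring in a single step. I write down what I can read off myself. The reaction is `C[CH:2]=[N+:7]=[N-:3].CC(=O)O[CH:9]=[C:6](C)C>>CC(=O)O[C@@H:9]1[N:3]=[N:7][C@H:2](C)[C:6]1(C)C`. Partner A is `C[CH:2]=[N+:7]=[N-:3]`, which bears C2, N3 and N7, and partner B is `CC(=O)O[CH:9]=[C:6](C)C`, which bears C6 and C9. C2 bears a methyl group and a hydrogen. C6 bears two methyl groups. C9 bears the acetoxy oxygen and a hydrogen. C2-C6 forms. N3-C9 forms. The product is `CC(=O)O[C@@H]1N=N[C@H](C)C1(C)C`, a ring of five atoms as drawn, with a nitrogen-nitrogen double bond in it.

Now the forecaster's reasoning, kept short. The forecaster reasoned that the acetoxy oxygen should push electron density onto C6, and that C9 would be the poorer carbon of the alkene. It mistook the terminal nitrogen for the most nucleophilic site, which in a diazo compound is the carbon end. It thought that the two methyl groups on C6 would make approach to that carbon costly. The forecaster concluded that the bond from nitrogen to C9 should be the shorter of the two new contacts at the saddle point, and that the carbon-carbon contact should be clearly the longer one. On the barrier, the forecaster argued that an alkene rich in electrons would be a poor electronic partner for a diazoalkane, and that the doubly methylated carbon should add further cost. It expected a barrier on the high side for this kind of cycloaddition. On the position, the forecaster judged that both new bonds would still be long compared with the product ring, and that the alkene and the diazo unit would be only partly deformed. It guessed a central transition state.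

I go on to the calculation, geometry before energy. As to the course, the path runs in one stage. The reacting atoms form a ring of five atoms at the saddle point, and the optimised structure has a single imaginary frequency of 466i cm-1. I take the carbon-carbon contact. The saddle point shows a C2-C6 distance of 2.26 Å at the transition state. The forecast of 2.50 Å for C2-C6 came out 0.24 Å too long. I turn to the nitrogen end. There I find an N3-C9 distance of 2.27 Å. For this contact, the forecast of 2.15 Å for N3-C9 came out 0.12 Å too short, which counts as a hit. The contacts are nearly equal in length, so the guess that the carbon-carbon contact would be clearly the longer does not hold.

How high is the climb? A convention is needed before any energy: the level is ωB97M-V/def2-TZVP//B3LYP-D3(BJ)/def2-SVP in the gas phase and the energies are given in electronic energy, unless something else is named; a barrier is counted from the separated molecules. I look at the cheaper level for the parts. In the computed split, the 18.9 kcal/mol of electronic energy to distort partner A, the 17.0 kcal/mol of electronic energy to distort partner B and the electronic interaction energy of -20.1 kcal/mol between them add up to the barrier of 15.8 kcal/mol in electronic energy above the separated molecules at B3LYP-D3(BJ)/def2-SVP in the gas phase. Then the better level. The calculation gives a barrier in electronic energy above the separated molecules at ωB97M-V/def2-TZVP//B3LYP-D3(BJ)/def2-SVP in the gas phase that comes to 19.8 kcal/mol. Set against that number, the blind forecast of 21.0 kcal/mol for the barrier in electronic energy above the separated molecules at ωB97M-V/def2-TZVP//B3LYP-D3(BJ)/def2-SVP in the gas phase came out 1.2 kcal/mol too high, which counts as a hit.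

What lies on the other side? The ring closure comes with a reaction energy in electronic energy between the separate, relaxed molecules of the two sides at ωB97M-V/def2-TZVP//B3LYP-D3(BJ)/def2-SVP in the gas phase that comes to -40.1 kcal/mol.

One question is left. How far along does the saddle point sit? I need bond orders for that, and their meaning must be fixed: the bond orders are of Wiberg's kind, in the IAO basis and the charges are IAO charges, at B3LYP-D3(BJ)/def2-SVP. I check each new bond. C2-C6 stands at 36% of its change in bond order at the transition state. N3-C9 stands at 31% of its change in bond order. Over both, the two forming bonds have made 33% of their change in bond order on average. The bonds already present are also part of it, and the alkene shows a C6-C9 bond order of 1.50. Where the saddle point lies along the path: the blind forecast that the transition state would be central does not hold: the saddle point is early.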